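`[H]/N=[C:4](/C)[O:2][C:8](=C)[NH2:6]`

Which bonds change in this reaction, and how high is its barrier?

Let us begin with the ring of atoms in which the bonds change: at the saddle point it has four members, C4, O2, C8 and N6, and the reaction as drawn is `[H]/N=[C:4](/C)[O:2][C:8](=C)[NH2:6]>>[H]/N=[C:4](/C)[NH2:6].C=[C:8]=[O:2]`. A class here gathers steps in which the same bonds change; in this step a carbon-nitrogen bond forms, a carbon-nitrogen bond breaks, a carbon-oxygen bond breaks and a carbon-oxygen single bond becomes a double bond; its fellow members are steps that start from one molecule, from two public data sets, recomputed here. For the class it counts which bonds change and which of them share an atom, nothing else in the molecule; no member has more than 10 non-hydrogen atoms.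

The reactant is a single open-chain molecule, and O2 is the bridge in it between C4 and C8. C4 bears a methyl group and a double bond to an imine nitrogen, which carries one hydrogen. C8 bears a methylene end through a double bond and the amino nitrogen N6 with its two hydrogens. N6 and C4 share no bond in the reactant. Now read across the arrow. C4-N6 forms, and the amino group that stood on C8 is then on C4. C4-O2 breaks and C8-N6 breaks, and O2 stays on C8 alone. C8-O2 rises to a double bond. Two molecules stand on the right: `[H]/N=[C:4](/C)[NH2:6]`, an amidine with the imine nitrogen and N6 on C4, and `C=[C:8]=[O:2]`, a ketene in which C8 has double bonds to O2 and to the methylene carbon.

In this class one molecule passes through the saddle point; level, geometries and harmonic frequencies: B3LYP-D3(BJ)/def2-SVP, gas phase; both barriers count from the minimum at the reactant end of the path. No vibration is ever at rest; what all of them keep at absolute zero is the zero-point energy, and its change enters the barrier. -1.5 kcal/mol: that is the correction of this step, whose barrier is 45.4 kcal/mol in electronic energy and 43.9 kcal/mol with zero-point energy. 123 of this class's steps give a median correction of -1.9 kcal/mol; their middle four fifths span -2.9 kcal/mol to -1.2 kcal/mol; the step told here lies inside that range. An estimate for a further step of the class: its electronic barrier with 1.9 kcal/mol taken off, give or take 1.0 kcal/mol; at least four counted steps in five bear that out. Tried on this step: 45.4 kcal/mol with 1.9 kcal/mol taken off comes to 43.5 kcal/mol; the calculation gives 43.9 kcal/mol: 0.4 kcal/mol off, inside the margin.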